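`CS[B:8](SC)[CH2:1][C:7](C)=[O:9]>>CS[B:8](SC)[O:9][C:7](C)=[CH2:1]`

`CCS[B:8](SCC)[CH2:1][C:7](C)=[O:9]>>CCS[B:8](SCC)[O:9][C:7](C)=[CH2:1]`

Each of the two reactions drawn here, read from left to right, is a 1,3-shift of boron from carbon to oxygen in an alpha-boryl ketone.

In both reactions the reacting atoms are the same four: the boron atom B8, the methylene carbon C1, the carbonyl carbon C7 and the carbonyl oxygen O9. In each reactant C1 links B8 to C7, and C7 also carries a methyl group and a double bond to O9. Boron has three neighbours there: C1 and two sulfur atoms. One bond forms, B8-O9, and one breaks, B8-C1. In the same step C1-C7 rises to a double bond and C7-O9 drops to a single bond. The group that is changed sits directly on B8, the atom that gains one bond and loses another, and B8 carries two copies of it. The methylthio member has two methylthio groups on B8, and the ethylthio member has two ethylthio groups there. Each group is attached through its sulfur atom, and the methyl or ethyl part lies one atom further off from B8. The products are boron enolates: C1 is now a methylene end doubly bonded to C7, and C7 holds its methyl group and O9, which is bonded to B8. In each product B8 has O9 and the two sulfur atoms as neighbours.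

Either member's barrier starts from the reactant at its lowest located minimum; the geometries come from B3LYP-D3(BJ)/def2-SVP for both kinds of energy, the harmonic frequencies from the same level; two barriers that lie 1.0 kcal/mol or less apart count as too close to call; the numbers compared are barriers at B3LYP-D3(BJ)/def2-SVP in the gas phase; for the free energies every molecule counts as an ideal gas at 1 atm and 298.15 K. In electronic energy the calculation gives 27.7 kcal/mol for the methylthio member and 25.9 kcal/mol for the ethylthio member, a gap of 1.8 kcal/mol with the ethylthio member as the lower. In free energy one finds a barrier of 25.8 kcal/mol for the methylthio member and of 24.6 kcal/mol for the ethylthio member; the ethylthio member's is the lower by 1.2 kcal/mol. From electronic energy to free energy the methylthio member's barrier moves by -1.9 kcal/mol and the ethylthio member's by -1.3 kcal/mol: the gap (the ethylthio member's barrier less the methylthio member's) goes from -1.8 kcal/mol to -1.2 kcal/mol and so moves by 0.6 kcal/mol. Across 30 counted pairs of 35 reactions in this class, a gap moves by 1.0 kcal/mol in the median where a barrier moves by 1.4 kcal/mol (sizes alone), and by 2.0 kcal/mol or less in eight pairs of ten; the order that is called in electronic energy, in 23 pairs, stands in free energy in 19, is turned round in none and is too close to call in 4; the class's count takes in this pair too. Turning to a further pair of the class, the gap in electronic energy carries over to free energy as it is, within 2.0 kcal/mol in eight cases of ten; a barrier by itself moves by 1.4 kcal/mol in the median, more than a gap (1.0 kcal/mol) but less than twice as far; these numbers leave aside how near the harmonic treatment comes to the truth. This pair's own move of the gap, 0.6 kcal/mol, lies within the 2.0 kcal/mol that covers eight cases of ten; the ethylthio member has the lower barrier in electronic energy and in free energy alike: the order holds.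

How often such an estimate holds was counted on some computed cases of the class; for further cases it may hold less often.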